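`CCC[C@@H]1C[C@:5]2(C)[N:3]=[CH:6][C@H:4]1[N:2]=[N:7]2`

Of the two bridgehead carbons of the reactant, C5 carries a methyl group and C4 a hydrogen, and the ring carbon next to C4 carries a propyl group. The step as drawn is `CCC[C@@H]1C[C@:5]2(C)[N:3]=[CH:6][C@H:4]1[N:2]=[N:7]2>>CCC[C@@H]1C[C:5](C)=[N:3][CH:6]=[CH:4]1.[N:2]#[N:7]`. The step drawn here, read from left to right, is a retro-Diels-Alder loss of dinitrogen from the bridged adduct of an azine and an alkene or allene. In the reactant, C5 and C4 are linked by three bridges of two atoms each: N7 and N2, N3 and C6, and a methylene group with the propyl-bearing carbon. The bridge of N7 and N2 holds a nitrogen-nitrogen double bond, and the bridge of N3 and C6 holds a carbon-nitrogen double bond whose carbon, C6, bears a hydrogen. Two molecules stand on the product side. One is dinitrogen, `[N:2]#[N:7]`, made up of N2 and N7. The other, `CCC[C@H]1[CH:4]=[CH:6][N:3]=[C:5](C)C1`, is a single six-membered ring with N3 as its one nitrogen. Two bonds break: C5-N7 and N2-C4. No bond forms between atoms that are unbonded in the reactant. N7-N2 rises to a triple bond. C5-N3 rises to a double bond, C4-C6 rises to a double bond, and C6-N3 drops to a single bond. The two double bonds of the new ring stand on either side of C6-N3. C5 and C4 are stereocentres in the reactant, and in the product neither is one. The two reaction energies told here are taken between the separate, relaxed molecules of the two sides, as the product side's energy less the reactant side's; geometries, harmonic frequencies and energies are all computed at B3LYP-D3(BJ)/def2-SVP in the gas phase; the class is one in which one molecule becomes two; each species counts as an ideal gas at 1 atm, 298.15 K. The electronic reaction energy of this step, -31.6 kcal/mol, becomes -46.5 kcal/mol in free energy: the correction amounts to -14.9 kcal/mol. One molecule ends as two, so vibration has turned into free motion: the entropy term alone comes to -12.7 kcal/mol; the rest of the correction, -2.2 kcal/mol, is zero-point energy and thermal enthalpy. Over all 8,144 computed steps in which one molecule becomes two, whatever their class, none larger than 24 non-hydrogen atoms, -15.1 kcal/mol is the median correction, and from -17.1 kcal/mol to -13.3 kcal/mol lie four in five; so a step of no known class is estimated by its electronic reaction energy less 15.1 kcal/mol, with 2.0 kcal/mol as the margin. That margin comes from the steps counted, most of which lose a small molecule, and does not hold for every class: many steps that split a molecule take off about 18 kcal/mol. The 538 steps counted for this class have their median correction at -15.3 kcal/mol, and four in five of the corrections lie between -15.8 kcal/mol and -14.9 kcal/mol; the step told here stands at the upper end of that range. The reaction energy in free energy of a further step of this class is estimated by its electronic reaction energy less 15.3 kcal/mol, the margin being 0.5 kcal/mol, as far as that range reaches from the median; such a margin covers the correction alone and says nothing of how accurate either reaction energy is. On this step, by the count of molecules alone, -31.6 kcal/mol less 15.1 kcal/mol gives -46.7 kcal/mol, 0.2 kcal/mol from the computed -46.5 kcal/mol: inside the count's margin of 2.0 kcal/mol. Worked with the class's median, -31.6 kcal/mol less 15.3 kcal/mol comes to -46.9 kcal/mol, 0.4 kcal/mol from the computed -46.5 kcal/mol, inside the class's margin of 0.5 kcal/mol; on this step the rule by the count of molecules is the closer of the two.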